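`C[C:2]1=[C:4](C)[C@@H:3](Br)[C:5]1=O>>C[C:2](/[C:4](C)=[CH:3]\Br)=[C:5]=O`

`C[C:2]1=[C:4](C)[C@@H:3](C(F)(F)F)[C:5]1=O>>C[C:2](/[C:4](C)=[CH:3]\C(F)(F)F)=[C:5]=O`

Taken from left to right as drawn, the one reaction is an electrocyclic ring opening of a cyclobutenone to a vinylketene and so is the other.

The bromo member and the trifluoromethyl member share one frame: a four-membered ring of C2, C4, C3 and C5, with a methyl group on C2, a methyl group on C4 and a carbonyl oxygen on C5. On the left-hand side of each reaction stands this cyclobutenone, with a double bond between C2 and C4, and with C3 carrying one hydrogen and one further group. On the right-hand side stands a vinylketene, an open chain that runs from the oxygen through C5, C2 and C4 to C3. Both members change the same bonds. C5-C3 breaks, and the ring is gone. C5-C2 rises to a double bond, C4-C3 rises to a double bond, and C2-C4 drops to a single bond. The one group that is changed stands on C3: a bromine atom in the bromo member, a trifluoromethyl group in the trifluoromethyl member. On the left-hand side it sits directly on C3, an atom whose bonds change. On the right-hand side it sits on the same atom, now one end of the C4-C3 double bond.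

One definition serves both members: right-hand side less left-hand side, taken between the reactant and the product, each at its lowest located minimum; lower means further towards the negative; at 1.0 kcal/mol or less apart, two reaction energies are too close to call; the reaction energies compared are electronic ones, for the gas phase; the structures of reactants and products were optimised once, at B3LYP-D3(BJ)/def2-SVP, and both levels use them.

At B3LYP-D3(BJ)/def2-SVP the bromo member shows a reaction energy of 6.3 kcal/mol, the trifluoromethyl member one of 6.3 kcal/mol; the two are the same to the tenth: too close to call.

The bromo member's reaction energy at B3LYP-D3(BJ)/def2-TZVP amounts to 5.2 kcal/mol, the trifluoromethyl member's to 3.8 kcal/mol; the two differ by 1.4 kcal/mol, with the trifluoromethyl member the lower.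

The trifluoromethyl member's reaction energy less the bromo member's equals the energy of an exchange on paper, in which the trifluoromethyl member's reaction runs forwards and the bromo member's backwards.

On going from B3LYP-D3(BJ)/def2-SVP to B3LYP-D3(BJ)/def2-TZVP the reaction energy of the bromo member shifts by -1.1 kcal/mol, the one of the trifluoromethyl member by -2.5 kcal/mol; the difference between the two changes by 1.4 kcal/mol, from 0.0 kcal/mol to -1.4 kcal/mol.

For 350 pairs from 307 reactions of the class, one reaction energy shifts by 1.9 kcal/mol and a pair's difference by 0.7 kcal/mol (median sizes); in eight pairs out of ten the difference changes by 1.4 kcal/mol at most; ranking is possible at B3LYP-D3(BJ)/def2-SVP for 259 pairs: at B3LYP-D3(BJ)/def2-TZVP the ranking comes out the same in 220, opposite in none, too close to call in 39; this pair was itself counted.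

On a further pair from this class, the difference at B3LYP-D3(BJ)/def2-SVP serves as the estimate at B3LYP-D3(BJ)/def2-TZVP, to within 1.4 kcal/mol eight times out of ten; the ranking is kept in 220 of 259 ranked pairs; single reaction energies are shifted at least twice as much, 1.9 kcal/mol against 0.7 kcal/mol in the median; whether either level is right in itself, these counts do not say.

Carried over unchanged, this pair's difference would be off by 1.4 kcal/mol, within the 1.4 kcal/mol allowed; no ranking can be given at B3LYP-D3(BJ)/def2-SVP; at B3LYP-D3(BJ)/def2-TZVP the trifluoromethyl member is the lower.

How often such an estimate holds was counted on some computed cases of the class; for further cases it may hold less often.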